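Start with the groups next to the metal, and read them off this step: `[CoH:3]<-1(<-[C-]#[O+])(<-[P:5](C)(C)C)(<-[CH2:2]=[CH:1]1[C@]1([C@@H](C[C@H](C(CNC2CCCCCCC2)=C)CC1)C(C)=C)C)<-[C-:4]#[O+]>>[Co:3]([C@@H:1]([CH3:2])[C@@]1(C)[C@H](C(C)=C)C[C@H](C(=C)CNC2CCCCCCC2)CC1)(<-[P:5](C)(C)C)(<-[C-]#[O+])<-[C-:4]#[O+]`. In the starting complex Co3 bears trimethylphosphine and two carbon monoxide ligands. Beside those ligands Co3 holds the hydride H3 and, side-on, the alkene C1-C2. C1 carries a quaternary ring carbon of a cyclohexane, and that ring bears an isopropenyl group and a second alkene arm ending in a cyclooctyl amine. What happens here? The step is a hydride shift from cobalt to the end carbon of a bound alkene. C2-H3 forms while Co3-H3 and Co3-C2 turn into an agostic contact. The drawing omits it, but at the end H3 and C2 are still held by Co3, an agostic contact. At the start P5 stands beside H3 on Co3, and at the end it still stands beside H3. And the method? Both geometries and energies are those of a neural network potential, OrbMol v2; OrbMol v2 aims to copy ωB97M-V/def2-TZVPD, and a small network taught at that level on like steps corrected energies and geometries alike. The complex was computed as a singlet throughout.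

The forecaster was given the drawing, the kind of step, the method and a note on the starting form, and no number. The forecaster reasoned that the metal was electronically saturated and that the insertion left it short of electrons unless an agostic contact formed. It judged that the carbon monoxides drew density from the metal and eased the transfer of the hydride, while the phosphine pushed some back and firmed up the Co3-H3 bond. It took such shifts on late metals as easy, then counted the costs: the alkene had to turn into the plane of the metal-hydrogen bond, the methyl groups of the phosphine crowded the turning alkene and the moving hydrogen, and the bulky ring carbon on C1 pressed the forming alkyl against the ligands. It allowed a little help from the unhindered end carbon C2. For the saddle point it expected a compact arrangement, neither strongly early nor strongly late, with the hydrogen bridging metal and carbon while still firmly on the metal.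

What did the calculation find? Barriers count from the starting minimum, as gas-phase electronic energy. The step costs a climb of 7.5 kcal/mol to the saddle point. A single starting conformer stands behind the barrier. For the barrier the forecast stood at 12.0 kcal/mol, 4.5 kcal/mol too high. The end lies at 0.7 kcal/mol against the start, which counts as level.

Where is H3 at the top of the climb? C2-H3 is 1.60 Å in the transition state and 1.16 Å after the step; the guess of 1.65 Å for C2-H3 in the transition structure proved 0.05 Å too long. Co3-H3 reads 1.50 Å at the saddle point, against 1.46 Å before the step and 1.75 Å after the step; on Co3-H3 at the saddle point the forecaster named 1.55 Å, which is 0.05 Å too long. And the alkene? Co3-C2 passes from 2.06 Å before the step to 2.09 Å at the saddle and to 2.20 Å after the step. Co3-C1 runs from 2.06 Å at the transition state to 1.96 Å after the step. C1-C2 goes from 1.39 Å before the step to 1.41 Å in the transition state and to 1.50 Å after the step. The alkene starts turned across the bond from Co3 to H3 and has not fully lined up at the transition state. What about the other ligands? Co3-C4 stands at 1.76 Å in the transition state, against 1.80 Å before the step and 1.74 Å after the step. Co3-P5 goes from 2.15 Å through 2.17 Å at the saddle point to 2.20 Å.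

Keep the limits in view as well. One arrangement of the ligands was computed. No other reactive group of the molecule was tried. Electronic energies include no zero-point energy, and a hydrogen moves in this step. Only this step of the cycle was calculated. The calculation did not choose which carbon ends on cobalt; the drawing set it.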